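`N#CC[N:2]=[N+:5]=[N-:6].C[C:9](C)=[CH:1]C(=O)C(F)(F)F`

Look first at the ring of five atoms in which the bonds change: N2, N5 and N6 of the azide, C1 and C9 of the alkene. Here is the reaction as drawn: `N#CC[N:2]=[N+:5]=[N-:6].C[C:9](C)=[CH:1]C(=O)C(F)(F)F>>C[C:9]1(C)[N:6]=[N:5][N:2](CC#N)[C@H:1]1C(=O)C(F)(F)F`. As drawn, from left to right, this step is a 1,3-dipolar cycloaddition of an azide to an alkene.

Now read the two structures with me, atom by atom. In the azide, N2 carries a methylene group, and that methylene carries the cyano group; N6 is the terminal nitrogen, and N5 stands between the two. In the alkene, C9 carries two methyl groups. C1 carries one hydrogen and a carbonyl group, and the carbon of that carbonyl group bears a trifluoromethyl group.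

You can see from the drawing what must change. Two bonds form, N2-C1 and N6-C9, so N2, N5, N6, C9 and C1 close up into a ring. C1-C9 drops to a single bond, and N2-N5 drops to a single bond as well. Notice where each end of the azide goes: the nitrogen with the methylene group meets C1, the carbon with the carbonyl group, and the terminal nitrogen meets C9, the carbon with the two methyl groups. The transition state is s-cis: the oxygen of the carbonyl group on C1 lies on the same side of its bond to C1 as the double bond C1-C9.

Two conventions come before any numbers. Unless something else is named, an energy here is an electronic energy at B3LYP-D3(BJ)/def2-SVP in the gas phase and a barrier is counted from the complex of the two partners. The bond orders are of Wiberg's kind, in the IAO basis.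

Take N2-C1 and N6-C9, the two bonds to watch, and follow them along the path. 1% into the stretch of the path in which the bonds change, the electronic energy at B3LYP-D3(BJ)/def2-SVP in the gas phase stands at 12.8 kcal/mol above the complex of the two partners; N2-C1 is 2.55 Å long (bond order 0.04), N6-C9 is 2.52 Å long (0.06).

Where does the transition state lie? 47% of the stretch of the path in which the bonds change lies before the transition state. And how far have the forming bonds come there, by bond order? The two forming bonds have made 40% of their change in bond order at the transition state, on average: by that measure (under 40% early, over 60% late) it is central; where it lies on the way, in per cent of the stretch, is another measure.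

How high is that saddle point? The climb comes out as a 24.9 kcal/mol barrier in electronic energy above the complex of the two partners at B3LYP-D3(BJ)/def2-SVP in the gas phase. Beside it stands a 28.2 kcal/mol barrier in electronic energy above the complex of the two partners at ωB97M-V/def2-TZVP//B3LYP-D3(BJ)/def2-SVP in the gas phase. The path has a single stage.

What do N2-C1 and N6-C9 look like a little further along the path? 50% into the stretch of the path in which the bonds change, the electronic energy at B3LYP-D3(BJ)/def2-SVP in the gas phase stands at 24.7 kcal/mol above the complex of the two partners; N2-C1 is 2.12 Å long (bond order 0.37), N6-C9 is 1.93 Å long (0.50). At 50% of that stretch the path is not yet at its end: the energy there lies 39.9 kcal/mol above the minimum at the product end of the path. The step has a reaction energy that comes to -15.2 kcal/mol in electronic energy between the minima at the two ends of the path at B3LYP-D3(BJ)/def2-SVP in the gas phase.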